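`CC(=O)[N-:9]/[N+:4](C)=[N:7]/C.C1CC1[CH:5]=[CH2:6]>>CC(=O)[N:9]1[N:4](C)[N:7](C)[C@@H:5](C2CC2)[CH2:6]1`

`CC(=O)[N-:9]/[N+:4](C)=[N:7]/C.C=CC[CH:5]=[CH2:6]>>C=CC[C@@H:5]1[N:7](C)[N:4](C)[N:9](C(C)=O)[CH2:6]1`

The pair shown is made of two reactions of a single class: from left to right as drawn, a 1,3-dipolar cycloaddition of an azimine to an alkene each time.

Both reactions start from the same azimine, three nitrogens in a row. N9 carries the acetyl group and the negative charge, N4 carries a methyl group and the positive charge, and N7 carries a methyl group and a double bond to N4. Each left-hand side also holds a terminal alkene, with C5 as its substituted carbon and C6 as its methylene end. Each right-hand side is one uncharged molecule with a saturated five-membered ring. The ring atoms, in order, are N9, N4, N7, C5 and C6. Two bonds form in both reactions: N7-C5 and N9-C6. N7-N4 drops to a single bond, and C5-C6 drops to a single bond.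

The one group that changes sits on C5, an atom whose bonds change, and it stays on C5 from the left-hand side to the right-hand side. In the cyclopropyl member it is a cyclopropyl ring, bonded to C5 through one of its ring carbons. In the allyl member it is an allyl group, bonded to C5 through its methylene carbon, with its own double bond further off.

Reactants and products keep the structures optimised at B3LYP-D3(BJ)/def2-SVP, where their harmonic frequencies are computed as well; two reaction energies within 1.0 kcal/mol of each other are too close to call; otherwise the more negative one is named as the lower; the reaction energies compared come from the single level B3LYP-D3(BJ)/def2-SVP, for the gas phase; both reaction energies are defined alike: the difference between the separate, relaxed molecules of the two sides, with the left-hand side subtracted; each free energy is that of ideal gases at 1 atm and 298.15 K; a product that is one molecule has less free motion than the two reactants had, and only the free energy counts that loss of entropy.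

Taken in electronic energy, the reaction energy is -46.8 kcal/mol in the cyclopropyl member's case and -44.7 kcal/mol in the allyl member's: a difference of 2.1 kcal/mol, and the cyclopropyl member lies lower.

The cyclopropyl member's reaction energy in free energy amounts to -27.7 kcal/mol, the allyl member's to -26.4 kcal/mol: the cyclopropyl member is lower in reaction energy by 1.3 kcal/mol.

On paper, the allyl member's reaction forwards and the cyclopropyl member's backwards add up to an exchange, whose energy is the allyl member's reaction energy less the cyclopropyl member's.

As the kind of energy changes, the cyclopropyl member's reaction energy shifts by +19.1 kcal/mol, the allyl member's by +18.3 kcal/mol; the difference was +2.1 kcal/mol and becomes +1.3 kcal/mol: a change of 0.8 kcal/mol.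

In this class, where 289 pairs of 214 reactions are counted, a reaction energy shifts by 19.2 kcal/mol in the median, a difference by 0.6 kcal/mol (sizes only); eight in ten differences change by 1.0 kcal/mol at most; 224 pairs can be ranked in electronic energy, and in free energy the ranking is unchanged in 208, reversed in none and lost, as too close, in 16; that count includes this pair.

For one more pair from the class, the difference in free energy can be put equal to the one in electronic energy, a rule that is off by 1.0 kcal/mol or less eight times out of ten; the lower member stays the lower in 208 of 224 pairs that can be ranked; one reaction energy alone shifts by 19.2 kcal/mol in the median, at least double the 0.6 kcal/mol of a difference; the accuracy of the harmonic treatment is not what these counts test.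

Carried over unchanged, this pair's difference would be off by 0.8 kcal/mol, within the 1.0 kcal/mol allowed; and the cyclopropyl member keeps the lower reaction energy from electronic energy to free energy.

How often such an estimate holds was counted on some computed cases of the class; for further cases it may hold less often.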